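`Fc1ccc([C:9](=[O:4])[N-:3][N+:1]#[C:7]c2ccccc2)cc1`

C9 carries a fluorophenyl group and the carbonyl oxygen O4, and it is bonded to the formally negative N3. At the other end of the chain, C7 carries a plain phenyl group and is triply bonded to the formally positive N1. The reaction as drawn is `Fc1ccc([C:9](=[O:4])[N-:3][N+:1]#[C:7]c2ccccc2)cc1>>Fc1ccc(-[c:9]2[o:4][c:7](-c3ccccc3)[n:1][n:3]2)cc1`. As drawn, from left to right, this step is a ring closure of an N-acyl nitrile imine to a 1,3,4-oxadiazole.

The drawn product holds a five-membered ring with one oxygen and two adjacent nitrogens. To reach it, C7-O4 forms and closes the ring. In the same step, C9-O4 drops to a single bond, N3-C9 rises to a double bond, and C7-N1 drops to a double bond. How far has the new bond come at the transition state, and where do the three neighbouring bonds stand at that point? Do the charges on C7 and O4 shift as these two atoms meet?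

The charges are IAO charges and the bond orders are of Wiberg's kind, in the IAO basis, at B3LYP-D3(BJ)/def2-SVP. The saddle point shows a C7-O4 distance of 2.30 Å at the transition state, against a C7-O4 distance of 1.36 Å at the product end of the path. Its new bond appears as C7-O4 with a bond order of 0.21 at the transition state, and C7-O4 has made 16% of its change in bond order. The neighbouring bonds stand at C7-N1 with a bond order of 2.20, C9-O4 with a bond order of 1.59 and N3-C9 with a bond order of 1.21. The transition state is early. As for the charges, the two ring-closing atoms carry 0.11 e on C7 at the reactant end of the path and -0.49 e on O4. Next come 0.19 e on C7 at the transition state and -0.47 e on O4.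

How high is the climb to this saddle point? What follows is electronic energy at ωB97M-V/def2-TZVP on geometries from B3LYP-D3(BJ)/def2-SVP in the gas phase wherever nothing else is named, with each barrier counted from the reactant at its lowest located minimum. The calculation gives a barrier in electronic energy above the reactant at its lowest located minimum at ωB97M-V/def2-TZVP//B3LYP-D3(BJ)/def2-SVP in the gas phase that comes to 5.2 kcal/mol. And where does the step end? The ring closure comes out with a -40.0 kcal/mol reaction energy in electronic energy between the separate, relaxed molecules of the two sides at ωB97M-V/def2-TZVP//B3LYP-D3(BJ)/def2-SVP in the gas phase.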